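Read by its atom labels, `C/[N:8]=[N+:2](\C)[N-:5]C(=O)C(F)(F)F.C1CC1[C:1]#[CH:7]>>C[N:8]1[N:2](C)[N:5](C(=O)C(F)(F)F)[CH:7]=[C:1]1C1CC1` has two bonds to be made, N8-C1 and N5-C7, and two multiple bonds to be reduced in order, N8-N2 and C1-C7. As drawn, from left to right, this step is a 1,3-dipolar cycloaddition of an azimine to an alkyne.

The azimine is an open chain of three nitrogen atoms. N8, at one end, bears a methyl group and is joined by a double bond to N2, the middle atom, which bears a second methyl group and the formal positive charge. A single bond joins N2 to N5, the other end of the chain, which bears the formal negative charge and a trifluoroacetyl group. The carbonyl carbon of that group stands directly on N5 and carries the oxygen and a trifluoromethyl group.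

The alkyne is a terminal one. C7 is its end carbon and bears the hydrogen. C1 bears a cyclopropyl group, a three-membered ring of carbon atoms attached to C1 through one of its ring carbons.

The drawing pairs the ends of the azimine with the alkyne carbons in one specific way: N8, the end with the methyl group, is joined to C1, the carbon with the cyclopropyl group, and N5, the end with the trifluoroacetyl group, is joined to C7, the carbon with the hydrogen. N2 takes up no bond to carbon. N8-N2 drops to a single bond, and C1-C7 drops from a triple to a double bond.

The product contains a five-membered ring of three nitrogen atoms and two carbon atoms and is drawn free of formal charges. N8 and N2 each bear a methyl group, N5 the trifluoroacetyl group, C1 the cyclopropyl group and C7 the hydrogen.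

Counted from the separated molecules; in this class two molecules meet at the saddle point; all at B3LYP-D3(BJ)/def2-SVP, geometries and harmonic frequencies too, as ideal gases at 298.15 K and 1 atm each. The Gibbs free energy of activation is the electronic barrier plus the changes in zero-point energy and thermal enthalpy, plus the entropy term, which is minus the temperature times the change in entropy. 6.4 kcal/mol in electronic energy, 21.1 kcal/mol in free energy: a correction of +14.7 kcal/mol. By itself the entropy term is +14.1 kcal/mol: two molecules that moved freely are one unit at the saddle point, and that motion is now vibration. In the 338 reactions counted for this class the median correction is +13.7 kcal/mol, four in five from +12.1 kcal/mol to +14.7 kcal/mol; here it lies at the upper end of that range. Among these reactions a correction of +13.7 kcal/mol brought the electronic barrier to the one in free energy, within a margin of 1.6 kcal/mol, in at least four cases in five. Here: 20.1 kcal/mol by the sum, 21.1 kcal/mol by the calculation: 1.0 kcal/mol apart, inside the margin.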